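`n1c2c(cccc2c(cc1C)C(F)(F)F)OCc1c(c(ccc1Cl)S([N:4]1[CH2:3][CH2:2][CH:1]([C:5]#N)[CH2:6][CH2:7]1)(=O)=O)Cl`

We begin with the rings. A quinoline, carrying a methyl group and a trifluoromethyl group on its pyridine half, is joined through an ether oxygen and a methylene to a benzene ring, with chlorines on either side of that methylene. This benzene ring is tied through a sulfonyl group to N4 of a piperidine, and across the piperidine from N4 sits a nitrile, whose carbon is C5, on C1. Let us put it on the board: `n1c2c(cccc2c(cc1C)C(F)(F)F)OCc1c(c(ccc1Cl)S([N:4]1[CH2:3][CH2:2][CH:1]([C:5]#N)[CH2:6][CH2:7]1)(=O)=O)Cl`. No bond forms or breaks: this is a piperidine ring passing out of its chair. The moving part is the ring itself: we walk C3-C2-C1-C6-C7-N4, and N4 bonds back to C3, with the sulfonyl group on N4 and the quinoline arm riding along behind it. In the chair, C5 on C1 is equatorial. OrbMol v2 (a neural network potential) yielded both energies and geometries.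

The forecaster treated the ring atoms C3, C2, C1, C6, C7 and N4 as a saturated carbocycle and started from the familiar cost of climbing out of a chair to a half-chair-like crest and on to a twist-boat. The sulfonyl group pulled hard on N4, and the forecaster took that nitrogen to be flattened, with a softer torsional penalty around its bonds, which pointed to a somewhat lower crest. The slim, linear nitrile on C1 seemed to add almost no steric cost in either form, apart from perhaps a small gain from a changed dipole alignment with the sulfonyl group across the ring. The dichloroaryl sulfonyl group looked free to rotate and pointed away from the ring, so its chlorine and ether arm were allowed only small dispersion contacts with the ring hydrogens. The forecast therefore put the barrier a little below the carbocycle value, with the twist-boat sitting well above the chair as a true, shallow minimum.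

The potential imitates ωB97M-V/def2-TZVPD. Now we turn to the path itself. From the chair the ring goes over to a boat-like form. Barriers start from the starting minimum, in gas-phase electronic energy. Along the way the ring crosses a saddle point 10.1 kcal/mol above the start. The path was followed from one starting conformer. The guess for the barrier, 9.6 kcal/mol, came out 0.5 kcal/mol too low. We pause at the crest and read the ring's shape. At the saddle point the ring's puckering amplitude comes to 0.53 Å; it is 0.55 Å in the chair and 0.72 Å in the boat-like form. Then we follow the nitrogen along the same path. The angle sum at N4 moves from about 355° through 359° at the saddle to about 360°. Now we look at where the path ends. The end lies 2.7 kcal/mol above the start. On end minus start the forecaster offered 5.2 kcal/mol, which is 2.5 kcal/mol too high. From these points we also read off a return barrier of 7.4 kcal/mol. This is the first leg of a ring inversion; the way on to the other chair was not computed.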